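`NC(=O)C#[C:5][C:4]#[N:8]`

With C5-N8 to be made and C5-C4 to be broken, what happens at C5, C4 and N8 in the step `NC(=O)C#[C:5][C:4]#[N:8]>>NC(=O)C#[C:5][N+:8]#[C-:4]`, and what barrier does it carry?

In this step a carbon-nitrogen bond forms and a carbon-carbon bond breaks; the steps of its class, steps that start from one molecule, taken from two public data sets and computed anew, all share this pattern of bonds between the same elements. The class takes in which changing bonds share an atom and leaves out all else in a structure; in size the members go up to 10 non-hydrogen atoms.

The reactant is one molecule of seven non-hydrogen atoms, with no ring and no formal charge. At one end stands a primary amide: its carbonyl carbon bears the oxygen, the amino group with its two hydrogens, and an unlabelled alkyne carbon. That alkyne carbon is joined to C5 by a triple bond. C5 carries no hydrogen, and its other neighbour is C4, through a single bond. C4 and N8 make up the cyano group at the far end of the chain, joined by a triple bond, with N8 as the terminal atom. C5 is the atom that the two changing bonds share: C5-C4 breaks and C5-N8 forms in the same step. At the saddle point C5, C4 and N8 form a ring of three atoms. The product is an isocyanide: new in it is the single bond from C5 to N8, N8 now bears a formal positive charge, and C4 is now the terminal atom of the chain, with a formal negative charge.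

In this class one molecule passes through the saddle point; its barriers here are measured from the minimum at the reactant end of the path, at B3LYP-D3(BJ)/def2-SVP, on that level's own geometries and harmonic frequencies, the gas ideal at 1 atm, 298.15 K. Three terms lead from the electronic barrier to the free energy of activation: zero-point energy, thermal enthalpy, and minus the temperature times the entropy, each as a change. For this step the calculation gives 65.9 kcal/mol in electronic energy and 63.1 kcal/mol in free energy: its correction is -2.8 kcal/mol. Taken alone the entropy term amounts to -0.8 kcal/mol; with one molecule, translation is kept and rotation nearly so, and what changes is vibration. Counted over 250 of the class's steps, the correction has a median of -2.0 kcal/mol; the middle four fifths reach from -3.3 kcal/mol to -1.3 kcal/mol; the step told here lies inside that range. An estimate for a further step of the class: its electronic barrier with 2.0 kcal/mol taken off, give or take 1.3 kcal/mol; at least four counted steps in five bear that out. Applied here the rule yields 63.9 kcal/mol, the calculation 63.1 kcal/mol; that leaves 0.8 kcal/mol, which is inside the margin.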